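The bonds to be made and broken, each named by its atom labels, can be read off the drawn reaction: `O=[C:4](OC[C:9](O)=[O:5])[OH:3]>>O=[C:4]1OC[C:9](O)([OH:3])[O:5]1`. What changes in this step is this: two carbon-oxygen bonds form, a carbon-oxygen bond breaks and a carbon-oxygen double bond becomes a single bond; the class of this step holds steps that start from one molecule, taken from two public data sets and computed anew, that share one pattern of such changes with it. Membership goes by the changing bonds and by which of them share an atom, not by what else the molecule bears; the largest member has 10 non-hydrogen atoms.

C9-O3 forms, C4-O5 forms, C4-O3 breaks, and C9-O5 drops to a single bond. The starting material is one small open-chain molecule with a methylene carbon at its centre. On one side of that carbon stands a carboxylic acid group, in which C9 carries the doubly bonded O5 and a hydroxyl group. On the other side a chain oxygen leads to C4, which carries a doubly bonded oxygen of its own and the hydroxyl oxygen O3. Counting along the chain, the methylene carbon and the chain oxygen are the two atoms between C9 and C4. At the saddle point C4, O3, C9 and O5 form a ring of four atoms. The product is a cyclic carbonate with a new ring of five atoms: C4, O5, C9, the methylene carbon and the chain oxygen. C9 now bears two hydroxyl groups, one of them O3, and O5 links C9 to C4, which now bears three oxygens: the doubly bonded one, the chain oxygen and O5.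

Gas phase, electronic energies, barriers from the minimum at the reactant end of the path; the geometries come from B3LYP-D3(BJ)/def2-SVP. At M06-2X/def2-TZVP this step's barrier is 66.1 kcal/mol, at ωB97M-V/def2-TZVP 62.4 kcal/mol: a move by -3.7 kcal/mol. In its class, 72 steps computed alike, the same change comes to -3.0 kcal/mol in the median and to between -3.9 kcal/mol and -2.4 kcal/mol in eight of ten: this step lies inside that span. Take the barrier at M06-2X/def2-TZVP of a next step computed alike and add the median of its class; the barrier at ωB97M-V/def2-TZVP should lie within 0.9 kcal/mol of that: in the class itself that held for eight of ten or more of the steps. Left as it stands, this step's 66.1 kcal/mol at M06-2X/def2-TZVP lies 3.7 kcal/mol from its barrier at ωB97M-V/def2-TZVP; with the median added the sum reads 63.1 kcal/mol and misses by 0.7 kcal/mol: within the allowance. The 72 steps counted include this step.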